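`c1ccc(O[C:1]([CH:9]=[C:5]=[O:6])=[O:3])cc1.C[CH:7]=[O:4]>>C[C@@H:7]1[O:3][C:1](Oc2ccccc2)=[CH:9][C:5](=[O:6])[O:4]1`

`C1CCC([C:1]([CH:9]=[C:5]=[O:6])=[O:3])C1.C[CH:7]=[O:4]>>C[C@H:7]1[O:3][C:1](C2CCCC2)=[CH:9][C:5](=[O:6])[O:4]1`

Taken from left to right as drawn, the one reaction is a [4+2] cycloaddition of an alpha-oxoketene with a carbonyl compound to a 1,3-dioxin-4-one and so is the other.

The phenoxy member and the cyclopentyl member share the same aldehyde on the left-hand side, with a methyl group on its carbonyl carbon C7 and a double bond from C7 to O4. The other molecule on the left-hand side has the same reacting chain in both members: C1 carries a double bond to O3 and a single bond to C9, C9 is double-bonded to C5, and C5 is double-bonded to O6. The right-hand side of each reaction is one molecule built on a six-membered ring. That ring runs from C7 through O3, C1, C9, C5 and O4 back to C7. Two bonds are new on the right-hand side: O3-C7 forms, and C5-O4 forms. Four bonds change as well. O3-C1 drops to a single bond, C9-C5 drops to a single bond, C7-O4 drops to a single bond, and C1-C9 rises to a double bond. The one group that is changed stands on C1: the phenoxy member has a phenoxy group there, attached through its oxygen atom, and the cyclopentyl member has a cyclopentyl group, attached through a ring carbon. On the left-hand side this group sits directly on C1, an atom whose bonds change. On the right-hand side it sits on the same atom, now a ring atom between O3 and C9.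

A reaction energy is, for both members, the difference between the separate, relaxed molecules of the two sides, left-hand side subtracted from right-hand side; lower means more negative or less positive, and a lower member is named only where the two differ by more than 1.0 kcal/mol; gas phase and electronic energy are common to the four reaction energies; the same structures, those optimised at B3LYP-D3(BJ)/def2-SVP, are used at both levels.

At B3LYP-D3(BJ)/def2-SVP the phenoxy member shows a reaction energy of -22.0 kcal/mol, the cyclopentyl member one of -33.5 kcal/mol: the cyclopentyl member is lower in reaction energy by 11.5 kcal/mol.

The phenoxy member's reaction energy at B3LYP-D3(BJ)/def2-TZVP amounts to -15.1 kcal/mol, the cyclopentyl member's to -26.2 kcal/mol; the cyclopentyl member's reaction energy is the lower of the two, by 11.1 kcal/mol.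

The difference, the cyclopentyl member's reaction energy less the phenoxy member's, is what a formal exchange would cost or give: the cyclopentyl member's reaction forwards together with the phenoxy member's backwards.

From B3LYP-D3(BJ)/def2-SVP to B3LYP-D3(BJ)/def2-TZVP, +6.9 kcal/mol is the shift of the phenoxy member's reaction energy and +7.3 kcal/mol that of the cyclopentyl member's; that takes the difference from -11.5 kcal/mol to -11.1 kcal/mol: a change of 0.4 kcal/mol.

For 824 pairs from 468 reactions of the class, the median shift of a reaction energy is 7.5 kcal/mol in size, the median change of a difference 0.5 kcal/mol; eight in ten differences change by 1.0 kcal/mol or less; a lower member can be named at B3LYP-D3(BJ)/def2-SVP in 551 pairs: at B3LYP-D3(BJ)/def2-TZVP the same member is lower in 502, the other in none, and the call is too close in 49; this pair was itself counted.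

Looking ahead to the next pair of this class, take the difference at B3LYP-D3(BJ)/def2-TZVP to be its value at B3LYP-D3(BJ)/def2-SVP: within 1.0 kcal/mol of that value eight times out of ten; in 502 of the 551 ranked pairs the lower member stays the same; one reaction energy alone shifts by 7.5 kcal/mol in the median, at least double the 0.5 kcal/mol of a difference; what is measured is the change of level, not the error of either level.

The rule, applied to this pair, misses by 0.4 kcal/mol, within the 1.0 kcal/mol allowed; the cyclopentyl member stays the lower member, at B3LYP-D3(BJ)/def2-SVP and at B3LYP-D3(BJ)/def2-TZVP.

How often such an estimate holds was counted on some computed cases of the class; for further cases it may hold less often.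

B3LYP-D3(BJ)/def2-TZVP puts the reaction energies too high: on the same geometries ωB97M-V/def2-TZVP gives -21.1 kcal/mol for the phenoxy member and -32.9 kcal/mol for the cyclopentyl member.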